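`CC/[CH:8]=[CH:2]/[CH:4]=[CH2:3].O=C[C:9](Br)=[CH2:7]`

Notes to self on the bromoacrolein cycloaddition. The ring in which everything changes runs C3, C4, C2, C8, C9, C7: at the saddle point the reacting atoms form a ring of six atoms, endo, with the diene s-cis. The diene is `CC/[CH:8]=[CH:2]/[CH:4]=[CH2:3]`, with the ethyl group on C8. Its partner is `O=C[C:9](Br)=[CH2:7]`, where C9 carries both the bromine and the aldehyde group and C7 is the plain methylene end. Two bonds form: C3-C7 is a new bond, and C8-C9 is a new bond. C3-C4 drops to a single bond, C2-C8 drops to a single bond, C7-C9 drops to a single bond, and C4-C2 rises to a double bond. The product is `CC[C@@H]1C=CCC[C@]1(Br)C=O`, a cyclohexene as drawn.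

The saddle point and the minima on both sides were optimised at B3LYP-D3(BJ)/def2-SVP; every other level here is a single point on those structures. Convention for the energies: what follows is electronic energy at B3LYP-D3(BJ)/def2-SVP in the gas phase wherever nothing else is named, with each barrier counted from the separated molecules.

What I want to keep in mind for later: how far does the barrier of this one step differ between these levels, and which way does each shift go?

Shifts come ahead of the barriers, always counted from the geometry's own level. For the Minnesota level, going from B3LYP-D3(BJ)/def2-SVP to M06-2X/6-31G(d)//B3LYP-D3(BJ)/def2-SVP, in electronic energy in the gas phase, raises the barrier, counted from the separated molecules, by 3.4 kcal/mol. Keeping the basis set of the geometry, going from B3LYP-D3(BJ)/def2-SVP to PBE0-D3(BJ)/def2-SVP//B3LYP-D3(BJ)/def2-SVP, in electronic energy in the gas phase, lowers the barrier, counted from the separated molecules, by 1.5 kcal/mol. With the triple-zeta basis set, going from B3LYP-D3(BJ)/def2-SVP to PBE0-D3(BJ)/def2-TZVP//B3LYP-D3(BJ)/def2-SVP, in electronic energy in the gas phase, raises the barrier, counted from the separated molecules, by 1.4 kcal/mol. Finally, going from B3LYP-D3(BJ)/def2-SVP to ωB97M-V/def2-TZVP//B3LYP-D3(BJ)/def2-SVP, in electronic energy in the gas phase, raises the barrier, counted from the separated molecules, by 7.8 kcal/mol.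

How much energy does the step release at the geometry's own level? The computed answer is a reaction energy in electronic energy between the separate, relaxed molecules of the two sides at B3LYP-D3(BJ)/def2-SVP in the gas phase that comes to -44.4 kcal/mol. At the end of the list of levels the calculation has a reaction energy in electronic energy between the separate, relaxed molecules of the two sides at ωB97M-V/def2-TZVP//B3LYP-D3(BJ)/def2-SVP in the gas phase that comes to -45.4 kcal/mol.

Now the barriers themselves, in the order of levels used above: keeping the structures of the saddle point and of the minima on both sides as B3LYP-D3(BJ)/def2-SVP gave them, the barrier in electronic energy above the separated molecules in the gas phase is 5.7 kcal/mol at B3LYP-D3(BJ)/def2-SVP, 9.2 kcal/mol at M06-2X/6-31G(d), 4.2 kcal/mol at PBE0-D3(BJ)/def2-SVP, 7.2 kcal/mol at PBE0-D3(BJ)/def2-TZVP and 13.5 kcal/mol at ωB97M-V/def2-TZVP.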